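In `CS[C:3]([CH2:6][CH2:1][CH:8]=[CH2:5])=[CH2:9]` the methylthio group sits on C3, which also carries the terminal methylene C9 and the chain methylene C6. C6 is joined to C1, and C1 to the vinyl carbon C8, whose partner is the terminal methylene C5. The six reacting atoms thus run C9, C3, C6, C1, C8, C5, and both ends of this chain are unsubstituted methylene carbons. In the step C5-C9 forms and C1-C6 breaks. C6-C3 rises to a double bond and C8-C1 rises to a double bond. C3-C9 drops to a single bond and C5-C8 drops to a single bond. At the transition state the reacting atoms form a ring of six atoms in a chair shape. The product `C=CCCC(=C)SC` has the same connectivity as the reactant, with the methylthio group again on the carbon that bears a terminal methylene.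

The forecaster reasoned that reactant and product are one and the same molecule, so that both sides should sit at the same lowest minimum. For the barrier, the forecaster thought that the cost would be that of partly breaking a carbon-carbon single bond before the new one is substantially made. It reasoned that C3 and C8 would carry some radical-like character at the saddle point. The sulfur lone pairs were expected to spread this character out, so the barrier should come below that of the unsubstituted diene.

For the numbers that answer these questions, energies are given in electronic energy at ωB97M-V/def2-TZVP//B3LYP-D3(BJ)/def2-SVP in the gas phase, unless something else is named, and a barrier is counted from the reactant at its lowest located minimum. On the balance of the two sides, the blind forecast of 0.0 kcal/mol for the reaction energy in electronic energy between the separate, relaxed molecules of the two sides at ωB97M-V/def2-TZVP//B3LYP-D3(BJ)/def2-SVP in the gas phase came out exactly right, which counts as a hit. On the height of the saddle point, the blind forecast of 30.0 kcal/mol for the barrier in electronic energy above the reactant at its lowest located minimum at ωB97M-V/def2-TZVP//B3LYP-D3(BJ)/def2-SVP in the gas phase came out 7.0 kcal/mol too low. The same saddle point can also be evaluated with other functionals: on this one geometry the barrier in electronic energy above the reactant at its lowest located minimum in the gas phase comes to 31.8 kcal/mol at B3LYP-D3(BJ)/def2-SVP, 32.9 kcal/mol at M06-2X/6-31G(d), 30.5 kcal/mol at PBE0-D3(BJ)/def2-TZVP, 35.0 kcal/mol at ωB97X-D/def2-SVP and 37.0 kcal/mol at ωB97M-V/def2-TZVP. Taken against the level of the geometry itself, going from B3LYP-D3(BJ)/def2-SVP to M06-2X/6-31G(d)//B3LYP-D3(BJ)/def2-SVP, in electronic energy in the gas phase, raises the barrier by 1.1 kcal/mol. In the other direction, going from B3LYP-D3(BJ)/def2-SVP to PBE0-D3(BJ)/def2-TZVP//B3LYP-D3(BJ)/def2-SVP, in electronic energy in the gas phase, lowers the barrier by 1.3 kcal/mol. For the remaining functional, going from B3LYP-D3(BJ)/def2-SVP to ωB97X-D/def2-SVP//B3LYP-D3(BJ)/def2-SVP, in electronic energy in the gas phase, raises the barrier by 3.2 kcal/mol.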